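`C/[C:1]([C:9](N)=[O:4])=[CH:3]\N`

C3-O4, C1-C3, C9-C1 and C9-O4 are the bonds at issue in the step `C/[C:1]([C:9](N)=[O:4])=[CH:3]\N>>C[C:1]1=[C:9](N)[O:4][C@@H:3]1N`. The class of this step gathers steps that start from one molecule, drawn from a public data set and recomputed alike, in each of which, as here, a carbon-oxygen bond forms, a carbon-carbon single bond becomes a double bond, a carbon-carbon double bond becomes a single bond and a carbon-oxygen double bond becomes a single bond. Of a structure only the changing bonds, and which of them have an atom in common, decide on membership; 9 non-hydrogen atoms is the largest member's size. The reactant is an open-chain primary amide in which a carbon-carbon double bond, C1-C3, stands directly on the amide carbon C9. C1 carries a methyl group and is joined to C9 by a single bond. C3 carries an amino group and one hydrogen. C9 carries a second amino group and the carbonyl oxygen O4. The new bond C3-O4 joins this oxygen to the end of the alkene that bears the amino group. In the same step, C1-C3 drops to a single bond, C9-C1 rises to a double bond and C9-O4 drops to a single bond. At the saddle point the reacting atoms form a ring of four atoms. The product is an oxete, a four-membered ring with O4 as its one oxygen and its double bond between C1 and C9. In this ring, C3 is a stereocentre bearing the amino group and a hydrogen, C9 bears its amino group and C1 bears the methyl group. Electronic energies in the gas phase, barriers from the minimum at the reactant end of the path; both levels on geometries from B3LYP-D3(BJ)/def2-SVP. This step's barrier is 43.4 kcal/mol at B3LYP/def2-SVP and 44.1 kcal/mol at B3LYP-D3(BJ)/def2-SVP: it moves by +0.7 kcal/mol. Among the 123 steps of its class computed alike the median move is +0.3 kcal/mol; between -0.2 kcal/mol and +0.7 kcal/mol lie eight of ten: this step lies at the upper edge of that span. In the median the class hardly moves, by +0.3 kcal/mol: what matters is the allowance; take the barrier at B3LYP/def2-SVP of a next step computed alike and add the median of its class; the barrier at B3LYP-D3(BJ)/def2-SVP should lie within 0.5 kcal/mol of that: in the class itself that held for eight of ten or more of the steps. Taken as it is, this step's barrier at B3LYP/def2-SVP misses the one at B3LYP-D3(BJ)/def2-SVP by 0.7 kcal/mol; with the median added the sum reads 43.7 kcal/mol and misses by 0.4 kcal/mol: within the allowance. This step belongs to the 123 steps counted.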